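`C#C[C:5](=[C:3]=O)[CH3:6]`

Two groups sit on C5, a methyl group and an ethynyl group, and C5 is double-bonded to C3, the central carbon of a ketene: `C#C[C:5](=[C:3]=O)[CH3:6]>>C#C[C:5]([CH:3]=O)=[CH2:6]`. The steps of one class all share one pattern of changing bonds between the same elements; in this step a carbon-hydrogen bond forms, a carbon-hydrogen bond breaks, a carbon-carbon single bond becomes a double bond and a carbon-carbon double bond becomes a single bond; the members are steps that start from one molecule, taken from a public data set and computed anew. For the class it counts which bonds change and which of them share an atom, nothing else in the molecule; no member has more than 8 non-hydrogen atoms. The methyl carbon is C6, and H6 is one of its three hydrogens. C3 bears no hydrogen in the reactant: its neighbours are C5 and the oxygen, with a double bond to each. C5 has no hydrogen of its own either. The triple bond of the ethynyl group is one single bond away from the C5-C3 double bond, and the carbon-oxygen double bond adjoins that same bond at C3. In this step H6 passes from C6 to C3, two carbons that are both bonded to C5, and all of it happens within one molecule. C6-H6 breaks and C3-H6 forms. C5-C6 rises to a double bond, and C5-C3 drops to a single bond. At the saddle point the reacting atoms C3, C5, C6 and H6 form a ring of four atoms. The product is an aldehyde: C3 now bears the former H6 beside its oxygen, and C5 carries C6 as a terminal methylene through the new double bond. Both barriers are electronic energies in the gas phase, counted from the minimum at the reactant end of the path, on geometries from B3LYP-D3(BJ)/def2-SVP. Between B3LYP-D3(BJ)/def2-SVP and ωB97M-V/def2-TZVP this step's barrier moves by +4.7 kcal/mol: from 68.3 kcal/mol to 73.0 kcal/mol. Eight of ten of the 194 steps of its class computed alike show a move between +1.6 kcal/mol and +4.5 kcal/mol, with a median of +2.6 kcal/mol: this step lies over the upper end of that span. For a next step of this class computed alike, add the class's median to its barrier at B3LYP-D3(BJ)/def2-SVP and allow 1.9 kcal/mol either way for the barrier at ωB97M-V/def2-TZVP: the sum lay that near in eight of ten or more of the steps counted. Left as it stands, this step's 68.3 kcal/mol at B3LYP-D3(BJ)/def2-SVP lies 4.7 kcal/mol from its barrier at ωB97M-V/def2-TZVP; with the median added the sum reads 70.9 kcal/mol and misses by 2.1 kcal/mol: outside the allowance. This step is one of the 194 steps counted.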